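Question: for the step `CO[C:7](=O)[C@@:9]1(C)[CH:6]=[CH:1][CH:2]=[C:4]1OC(C)C>>CO[C:7](=O)[C@@H:6]1[C:9](C)=[C:4](OC(C)C)[CH:2]=[CH:1]1`, how far along its path does the saddle point lie, how does that position go with the reaction energy inside the class of the step and from class to class, and does this step go with its class?

The bond to be made is C7-C6, and the bond to be broken is C7-C9. As drawn, from left to right, this step is a [1,5]-sigmatropic shift of an acyl group around a cyclopentadiene ring.

Each of the two molecules is built on a ring of five carbon atoms, and each ring has two carbon-carbon double bonds and one saturated carbon. In the reactant `CO[C:7](=O)[C@@:9]1(C)[CH:6]=[CH:1][CH:2]=[C:4]1OC(C)C` the saturated carbon is C9. It carries a methyl group and the ester group, whose carbonyl carbon is C7, and it bears no hydrogen. Its ring neighbours are C6 and C4. C6 bears one hydrogen and is doubly bonded to C1. C4 bears the isopropoxy group through its oxygen and is doubly bonded to C2. C1 and C2 each bear one hydrogen.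

In the product `CO[C:7](=O)[C@H:6]1[CH:1]=[CH:2][C:4](OC(C)C)=[C:9]1C` the saturated carbon is C6. It carries its hydrogen and the ester group, and its ring neighbours are C9 and C1. C9 keeps its methyl group and C4 keeps its isopropoxy group. The ester group itself is the same on both sides: C7 keeps its carbonyl oxygen and its methoxy group. C6 and C9 are ring neighbours in both molecules, so the ester group passes from one ring carbon to the adjacent one.

The ring double bonds change places in the same step. C9-C4 rises to a double bond, and C1-C2 rises to a double bond. C6-C1 drops to a single bond, and C2-C4 drops to a single bond. In the product, C9 bears the methyl group and C4 the isopropoxy group, while C1 and C2 each bear one hydrogen. One bond forms, one bond breaks, and four ring bonds change their order.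

Counted from the minimum at the reactant end of the path, the energies are electronic, at B3LYP-D3(BJ)/def2-SVP in the gas phase; how far a bond has come is measured by the share made of its change in Wiberg bond order from end to end of the path. 29.6 kcal/mol is the barrier, +0.6 kcal/mol the reaction energy. The saddle point in numbers: C7-C6 1.80 Å (bond order 0.50) and C7-C9 1.82 Å (bond order 0.48). There the two forming and breaking bonds have come 50% of their way on the mean; in its class, 97 steps computed alike, the median is 50% and eight of ten lie between 48% and 52%: this step lies inside that span. Halved at the median of their reaction energies, -1.7 kcal/mol, these steps show a median of 49% at the saddle points of the half with the lower reaction energies and of 50% in the other half: within a point of each other: in this class the two halves do not part; this step is of the half with the higher reaction energies. Over 116 classes computed alike the classes' saddle points lie at a median of 27% in the most downhill third of the classes, by their median reaction energies (-107.7 kcal/mol to -31.9 kcal/mol), of 40% in the middle third and of 51% in the third at the uphill end (-6.0 kcal/mol to +37.8 kcal/mol); this step's class, at -1.7 kcal/mol, stands in the last third; for related steps textbooks know this direction, the more downhill the earlier the saddle point, as the Hammond postulate. In this step's class the bonds have come within 2 points of the class's median in eight of ten or more of the steps: so much to allow for on a next step of the class.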